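`C[C:4](=O)[N:5](C)/[CH:6]=[N:3]/c1ccncc1`

Bonds to deal with in this step: C4-N3 has to form and C4-N5 has to break, in `C[C:4](=O)[N:5](C)/[CH:6]=[N:3]/c1ccncc1>>C[C:4](=O)[N:3](c1ccncc1)/[CH:6]=[N:5]/C`. As drawn, from left to right, this step is a 1,3-shift of an acyl group between the two nitrogens of an amidine. The reactant is an amidine whose central carbon, C6, carries one hydrogen, a single bond to N5 and a double bond to N3. N5 bears a methyl group and the acetyl group. C4 is the carbonyl carbon of that acetyl group, and it carries a methyl group and the carbonyl oxygen. N3 bears a pyridine ring, attached through the ring carbon opposite the ring nitrogen, and has no acyl group on it in the reactant. The acetyl group is the unit that changes nitrogens, with C4 as the reacting atom. In the product, N3 bears the acetyl group through the new C4-N3 bond, along with the pyridine ring and C6. N5-C6 rises to a double bond and C6-N3 drops to a single bond. N5 now has just its methyl group and C6 as neighbours. Electronic energies in the gas phase, barriers from the reactant at its lowest located minimum; both levels on geometries from B3LYP-D3(BJ)/def2-SVP. From M06-2X/def2-TZVP to ωB97M-V/def2-TZVP this step's barrier goes from 41.8 kcal/mol to 40.2 kcal/mol: by -1.6 kcal/mol. Eight of ten of the 86 steps of its class computed alike show a move between -2.2 kcal/mol and -1.4 kcal/mol, with a median of -1.8 kcal/mol: this step lies inside that span. The barrier at M06-2X/def2-TZVP with the class's median added came within 0.4 kcal/mol of the barrier at ωB97M-V/def2-TZVP in eight of ten or more of these steps: allow for as much on a next step of the class. Before anything is added, this step's two barriers stand 1.6 kcal/mol apart; once the median is added the distance is 0.2 kcal/mol (the sum: 40.0 kcal/mol): within the allowance. This step belongs to the 86 steps counted.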